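A forecaster looking at this step had the structures, the bonds that change, the level of theory and the medium to go on, and it had no number of the calculation: no energy, no distance, no orbital. The reaction as drawn is `CC(C)/[CH:4]=[S+:5]/[O-:7].C/[CH:3]=[CH:2]\OC(F)(F)F>>CC(C)[C@@H:4]1[S:5][O:7][C@H:3](C)[C@@H:2]1OC(F)(F)F`. As drawn, from left to right, this step is a 1,3-dipolar cycloaddition of a sulfine (a thiocarbonyl oxide) to an alkene. Partner A is `CC(C)/[CH:4]=[S+:5]/[O-:7]`, which bears C4, S5 and O7, and partner B is `C/[CH:3]=[CH:2]\OC(F)(F)F`, which bears C2 and C3.

In partner A, C4 carries an isopropyl group and a double bond to S5, and S5 is joined in turn to O7; the drawing puts a positive formal charge on S5 and a negative one on O7. In partner B, a double bond joins C2 and C3, C2 carries a trifluoromethoxy group through its oxygen, and C3 carries a methyl group. Two bonds must form, C4-C2 and O7-C3. The product is a five-membered ring of C4, S5, O7, C3 and C2, and its drawing has no formal charges. As drawn, C4-S5 drops to a single bond and C2-C3 drops to a single bond.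

From these drawings the forecaster reasoned that the isopropyl group on C4 would act as a mild donor. It reasoned that the trifluoromethoxy group on C2 would donate only weakly through its oxygen, since the three fluorines should weaken that donation. The alkene was expected to be only modestly electron-rich. The forecaster argued that the larger nucleophilic coefficient should lie on the methyl-bearing C3. In the forecaster's view, joining C4 to C2 would not be the electronically preferred match. The forecaster concluded that the interaction would be only weakly polarised, and that the two forming bonds should develop fairly evenly. The transition state was expected to lie midway between reactants and product. The forecaster guessed a distance for each forming bond. The forecaster inferred a barrier height from this mild polarity and from the moderate donation of the ether oxygen.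

Turning to the calculation, the path has a single stage. The optimised structure has a C4-C2 distance of 2.19 Å at the transition state; the forecast of 2.20 Å for C4-C2 came out 0.01 Å too long, which counts as a hit. Across the other new contact it has an O7-C3 distance of 2.18 Å; the forecast of 2.28 Å for O7-C3 came out 0.10 Å too long, which counts as a hit. The product ring has a C4-C2 distance of 1.54 Å at the product end of the path and an O7-C3 distance of 1.44 Å.

Distances alone leave open how far the bonding has come, and here by bond order is meant the Wiberg bond order in the IAO basis, by charge the IAO charge, at B3LYP-D3(BJ)/def2-SVP. The forming bonds appear as C4-C2 with a bond order of 0.39 at the transition state and O7-C3 with a bond order of 0.31. Among the bonds already present in the partners, the computed structure has C4-S5 with a bond order of 1.31, C2-C3 with a bond order of 1.48 and S5-O7 with a bond order of 1.14. C4-C2 has covered 39% of the way to its product bond order, and O7-C3 has covered 32% of the way to its product bond order. The two forming bonds have made 36% of their change in bond order on average. The blind forecast that the transition state would be central does not hold: this is an early transition state.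

Charge also moves between the partners: partner A has taken up 0.06 e of charge at the transition state, and partner B has given up 0.06 e of charge at the transition state. On partner A, the path opens with a charge of -0.80 e on O7 at the reactant end of the path and comes to a charge of -0.72 e on O7 at the transition state. On partner B, it opens with a charge of -0.13 e on C3 at the reactant end of the path and comes to a charge of -0.05 e on C3 at the transition state. On the frontier orbitals, the gap from the HOMO of partner A to the LUMO of partner B at B3LYP-D3(BJ)/def2-SVP, 6.8 eV, is larger than the gap from the HOMO of partner B to the LUMO of partner A at B3LYP-D3(BJ)/def2-SVP, 5.1 eV.

The energies come next, and energies are given in electronic energy at ωB97M-V/def2-TZVP//B3LYP-D3(BJ)/def2-SVP in the gas phase, unless something else is named, and a barrier is counted from the separated molecules. Reshaping the partners comes at a price: the electronic distortion energy of partner B at B3LYP-D3(BJ)/def2-SVP in the gas phase, 10.4 kcal/mol, is smaller than that of partner A, 14.5 kcal/mol. The distorted partners meet with an electronic interaction energy of -16.3 kcal/mol between the two distorted partners at the transition state at B3LYP-D3(BJ)/def2-SVP in the gas phase. Across the whole step stands a -33.5 kcal/mol reaction energy in electronic energy between the separate, relaxed molecules of the two sides at ωB97M-V/def2-TZVP//B3LYP-D3(BJ)/def2-SVP in the gas phase. For the climb to the saddle point, the calculation yields a barrier of 8.5 kcal/mol in electronic energy above the separated molecules at B3LYP-D3(BJ)/def2-SVP in the gas phase. Next comes a barrier of 20.1 kcal/mol in electronic energy above the separated molecules at ωB97M-V/def2-TZVP//B3LYP-D3(BJ)/def2-SVP in the gas phase. The blind forecast of 15.0 kcal/mol for the barrier in electronic energy above the separated molecules at ωB97M-V/def2-TZVP//B3LYP-D3(BJ)/def2-SVP in the gas phase came out 5.1 kcal/mol too low.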